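A review of this step can open at the frontier orbitals of the two molecules in `N#CC[N:4]=[N+:7]=[N-:3].C[C:6](C)=[CH:8]C(=O)C(F)(F)F>>C[C:6]1(C)[N:4](CC#N)[N:7]=[N:3][C@H:8]1C(=O)C(F)(F)F`. Partner A is `N#CC[N:4]=[N+:7]=[N-:3]`, which bears N3, N4 and N7, and partner B is `C[C:6](C)=[CH:8]C(=O)C(F)(F)F`, which bears C6 and C8. In the calculation, partner A has the HOMO of partner A at -7.9 eV at B3LYP-D3(BJ)/def2-SVP and the LUMO of partner A at -1.6 eV at B3LYP-D3(BJ)/def2-SVP. Partner B has the HOMO of partner B at -7.5 eV at B3LYP-D3(BJ)/def2-SVP and the LUMO of partner B at -2.2 eV at B3LYP-D3(BJ)/def2-SVP. What separates the filled orbital of one partner from the empty orbital of the other? The two pairings stand at a gap of 5.7 eV from the HOMO of partner A to the LUMO of partner B at B3LYP-D3(BJ)/def2-SVP and at a gap of 5.9 eV from the HOMO of partner B to the LUMO of partner A at B3LYP-D3(BJ)/def2-SVP.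

The drawn structures come next. As drawn, from left to right, this step is a 1,3-dipolar cycloaddition of an azide to an alkene. In partner A the chain of three nitrogens runs from N4 through N7 to N3, and N4 carries a methylene group that bears the cyano group. In partner B, C6 carries two methyl groups, while C8 carries one hydrogen and a carbonyl group that bears the trifluoromethyl group. Two bonds form, N4-C6 and N3-C8. C6-C8 drops to a single bond, and so does N4-N7. The product is a ring of five atoms. How long are the new bonds at the saddle point? How far has each come, and where does the saddle point lie between the two ends of the path?

The optimised structure has 2.06 Å for N4-C6 and 2.23 Å for N3-C8 at the transition state. For the progress of these bonds, the charges are IAO charges and the bond orders are of Wiberg's kind, in the IAO basis, at B3LYP-D3(BJ)/def2-SVP. In this structure, the bond order of N4-C6 at the transition state, 0.36, and that of N3-C8, 0.32, are about the same. Along the path, the two forming bonds have made 36% of their change in bond order on average at the transition state, and the saddle point is early. The same structure carries a C6-C8 bond order of 1.37 at the transition state and an N4-N7 bond order of 1.38. Does the path pass through an intermediate? In the calculation, the path has a single stage.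

How high is the barrier? For the energies, unless something else is named, an energy here is a free energy (harmonic, 1 M) at PBE0-D3(BJ)/def2-SVP on geometries from B3LYP-D3(BJ)/def2-SVP in the gas phase and a barrier is counted from the separated molecules. The computed climb comes to a barrier of 24.0 kcal/mol at PBE0-D3(BJ)/def2-SVP//B3LYP-D3(BJ)/def2-SVP in the gas phase, in free energy (harmonic, 1 M), above the separated molecules. What does it cost, in electronic energy, to bend each partner into the shape of the saddle point? Here, the electronic distortion energy of partner B at B3LYP-D3(BJ)/def2-SVP in the gas phase, 10.1 kcal/mol, is smaller than that of partner A, 20.1 kcal/mol. On the same footing, the 20.1 kcal/mol of electronic energy to distort partner A, the 10.1 kcal/mol of electronic energy to distort partner B and the electronic interaction energy of -18.6 kcal/mol between them add up to the barrier of 11.6 kcal/mol in electronic energy above the separated molecules at B3LYP-D3(BJ)/def2-SVP in the gas phase. Where does the step end? The calculation closes the path with a -11.9 kcal/mol reaction energy at PBE0-D3(BJ)/def2-SVP//B3LYP-D3(BJ)/def2-SVP in the gas phase, in free energy (harmonic, 1 M), between the separate, relaxed molecules of the two sides.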